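The ring in which the bonds change is the one that the reacting atoms of `Br[C:7]([CH:4]=[CH2:2])=[CH2:9].c1coc([CH:5]=[S:6])n1>>Br[C:7]1=[CH:4][CH2:2][C@H:5](c2ncco2)[S:6][CH2:9]1` form at the saddle point: six atoms, C2, C4, C7, C9, S6 and C5, and the transition state is endo. The step drawn here, read from left to right, is a hetero-Diels-Alder reaction of a diene with a thiocarbonyl compound. The diene, `[CH2:2]=[CH:4][C:7](=[CH2:9])Br`, is a chain of four carbons, C2, C4, C7 and C9, with its double bonds drawn as C2-C4 and C7-C9. C2 and C9 are its terminal methylene carbons, C4 carries one hydrogen, and C7 carries the bromine atom. The thiocarbonyl compound, `[S:6]=[CH:5]c1ncco1`, is a thioaldehyde: C5 is double-bonded to S6 and bears one hydrogen and an oxazole ring, attached through the ring carbon that lies between the ring oxygen and the ring nitrogen. Two bonds form: C2-C5 joins one end of the diene to the thiocarbonyl carbon, and C9-S6 joins the other end to sulfur. C5-S6 drops to a single bond, as do C2-C4 and C7-C9, and C4-C7 rises to a double bond. The new ring of the product holds five carbons and one sulfur; C5 is now a stereocentre, drawn with one configuration, and bears the oxazole ring, one hydrogen, C2 and S6. The class here is one where two molecules meet at the saddle point; the barriers stand above the separated molecules, and B3LYP-D3(BJ)/def2-SVP supplied energies, geometries and harmonic frequencies, for ideal gases at 298.15 K, 1 atm each. To the electronic barrier are added the changes in zero-point energy and thermal enthalpy and the entropy term, which is minus the temperature times the change in entropy. This step's barrier is 2.5 kcal/mol in electronic energy and 16.5 kcal/mol in free energy: a correction of +14.0 kcal/mol. The entropy term alone comes to +13.2 kcal/mol: at the saddle point two molecules move as one unit, and free motion has turned into vibration. The median of the corrections over 148 counted steps of this class is +14.7 kcal/mol; between +13.8 kcal/mol and +15.8 kcal/mol lie four of five; the step told here lies inside that range. Add 14.7 kcal/mol to a further step's electronic barrier to estimate its barrier in free energy; of the class's counted steps at least four in five lay within the margin, 1.1 kcal/mol. The rule's answer for this step is 17.2 kcal/mol, the calculated barrier 16.5 kcal/mol; they part by 0.7 kcal/mol: inside the margin.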